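Bonds to make and break in `C[C:1](=[CH2:2])[CH-:5][N+:3]#[C:6]c1ncco1>>C[C:1]1=[CH:5][N:3]=[C:6](c2ncco2)[CH2:2]1`: C6-C2 forms, joining the two ends of an open chain, and no bond breaks outright. Starting molecule, read along that chain: C2 is a terminal methylene carbon, double-bonded to C1. C1 carries a methyl group and is singly bonded to C5. C5 carries one hydrogen and a formal negative charge, and is singly bonded to N3. N3 carries a formal positive charge and is triple-bonded to C6. C6 carries an oxazole ring, attached through the ring carbon between that ring's nitrogen and oxygen. Overall the molecule is neutral. The carbon-carbon double bond has to move: C1-C2 drops to a single bond, and C5-C1 rises to a double bond. The nitrogen-carbon triple bond becomes a double bond, and both formal charges are gone. New in the product: a five-membered ring. C2, the old chain end, is now a methylene carbon between C1 and C6. We have computed 53 reactions of this reaction's class ourselves and counted them into a card (the numbers of one class's reactions, counted together); as drawn, each of them is a 1,5-electrocyclisation of a C-vinyl nitrile ylide; without exception they start from a nitrile ylide with a prop-1-en-2-yl group on the carbanion carbon and a carbon group on the nitrile carbon, a C-vinyl nitrile ylide with methyl on the nitrile carbon and a group on the inner carbon of the vinyl group or a C-vinyl nitrile ylide with a para-substituted phenyl ring on the nitrile carbon. Electronic energies throughout, at ωB97M-V/def2-TZVP//B3LYP-D3(BJ)/def2-SVP in the gas phase; barriers are measured from the minimum at the reactant end of the path. The card's barriers have a median of 9.9 kcal/mol; eight of ten lie between 9.1 kcal/mol and 10.8 kcal/mol. The card checks itself: one member is left out and estimated by the median of the rest, and so each in turn; the mean miss is 0.6 kcal/mol, and for 100% of the members the estimate comes within two kcal/mol. For this reaction, left out of the count, the card says 9.9 kcal/mol. For this reaction the calculation gives a barrier of 10.3 kcal/mol. Of the card's barriers eight in ten fill a range, and this one lies inside it. The estimate missed by 0.4 kcal/mol, too low; that is smaller than the card's mean error of 0.6 kcal/mol. At the saddle point, C6-C2: between 2.43 Å and 2.46 Å in eight of ten of the card's reactions, 2.45 Å by the card's estimate, 2.43 Å in the calculation.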